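`[CH:8]#[N+:7][S-:6].CO[C:5]1=[CH:2]CCCC1=O`

Consider first what stands on the reacting atoms as drawn. In the nitrile sulfide, C8 carries one hydrogen and is joined by a triple bond to N7, which bears the formal positive charge. N7 is also bonded to S6, which bears the formal negative charge and has no other neighbour. In the alkene partner, a six-membered ring holds the double bond C2-C5. C5 carries the methoxy group and is bonded to the ketone carbon of the ring, while C2 carries one hydrogen and is bonded to a methylene group of the ring. Written with labels on the reacting atoms, the reaction is `[CH:8]#[N+:7][S-:6].CO[C:5]1=[CH:2]CCCC1=O>>CO[C@@:5]12C(=O)CCC[C@@H:2]1[CH:8]=[N:7][S:6]2`.

As drawn, from left to right, this step is a 1,3-dipolar cycloaddition of a nitrile sulfide to an alkene.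

Two bonds form: C8-C2 joins the hydrogen-bearing end of the nitrile sulfide to the hydrogen-bearing alkene carbon, and S6-C5 joins the sulfur end to the carbon with the methoxy group. C2-C5 drops to a single bond, and C8-N7, drawn triple on the left, is drawn double on the right. In the product, C5 carries the methoxy group, the ketone carbon, S6 and C2. The product holds a new five-membered ring fused to the six-membered one. The drawings leave open where the transition state lies and how the two new bonds share the change.

What follows is electronic energy at B3LYP-D3(BJ)/def2-SVP in the gas phase wherever nothing else is named, with each barrier counted from the complex of the two partners. Bond orders are Wiberg bond orders in the IAO basis. Where along the path does the transition state lie? The transition state lies at 18% of the stretch of the path in which the bonds change, and judged by how far the bond changes have come, the transition state is early. Which of the two new bonds has come further at that point? At the transition state, S6-C5 is less advanced than C8-C2. The atoms to look at here are C8 and C2 on one side, S6 and C5 on the other: at 18% of the stretch of the path in which the bonds change the electronic energy at B3LYP-D3(BJ)/def2-SVP in the gas phase is 6.9 kcal/mol above the complex of the two partners, with C8-C2 at 2.22 Å (bond order 0.28), S6-C5 at 3.13 Å (0.11). How high is the climb to that structure? The climb comes out as a barrier in electronic energy above the complex of the two partners at B3LYP-D3(BJ)/def2-SVP in the gas phase that comes to 6.9 kcal/mol. Beside it stands a barrier in electronic energy above the complex of the two partners at ωB97M-V/def2-TZVP//B3LYP-D3(BJ)/def2-SVP in the gas phase that comes to 11.9 kcal/mol.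

The path runs in one stage. Do the two new bonds change together or one after the other? Along the path C8-C2 changes before S6-C5. Bond by bond, C8-C2 is half changed at 27% of the stretch of the path in which the bonds change, and S6-C5 is half changed at 64% of that stretch. Then S6 and C5 are the atoms to watch, with C8 and C2 beside them: at 75% of the stretch of the path in which the bonds change the electronic energy at B3LYP-D3(BJ)/def2-SVP in the gas phase is 18.7 kcal/mol below the complex of the two partners, with C8-C2 at 1.54 Å (bond order 0.94), S6-C5 at 2.46 Å (0.53). At 75% of that stretch the path is not yet at its end: the energy there lies 16.3 kcal/mol above the minimum at the product end of the path. The calculation gives a reaction energy in electronic energy between the minima at the two ends of the path at B3LYP-D3(BJ)/def2-SVP in the gas phase that comes to -35.0 kcal/mol. B3LYP-D3(BJ)/def2-SVP puts this step's reaction energy too high: on the same geometries ωB97M-V/def2-TZVP gives -44.2 kcal/mol.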